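As drawn in `CO[C@@H]1[C@@H]([N+](=O)[O-])[C@H:9]2[CH:3]=[CH:1][C@@H:5]1[C:6](=O)[O:7]2>>O=[C:6]=[O:7].CO[C@@H]1[C@@H]([N+](=O)[O-])[CH:9]=[CH:3][CH:1]=[CH:5]1`, the reacting atoms C9 and C5 are bridgehead carbons, each bearing one hydrogen, and each has a substituted ring carbon as neighbour: the carbon next to C9 carries a nitro group, and the carbon next to C5 carries a methoxy group. As drawn, from left to right, this step is a retro-Diels-Alder loss of carbon dioxide from the bicyclic adduct of a 2-pyrone and an alkene. The reactant is a bicyclic lactone in which three bridges join C9 and C5: the alkene of C3 and C1, the saturated two-carbon bridge bearing those two substituents, and the ester bridge of O7 and C6. In that ester bridge, O7 is bonded to C9, C6 is bonded to C5, and C6 also carries a carbonyl oxygen. C5-C6 and C9-O7 break. O7 and C6 make up the carbon dioxide of the product side, where O7-C6 rises to a double bond beside the carbonyl bond present from the start. The other product is a cyclohexadiene, with a ring of six carbons. In it, C5-C1 rises to a double bond, C3-C9 rises to a double bond, and C1-C3 drops to a single bond. Every new double bond lies between atoms already bonded in the reactant. Electronic energies in the gas phase are used throughout; each reaction energy is taken between the separate, relaxed molecules of the two sides; only the level of the energy changes: the geometries are those of B3LYP-D3(BJ)/def2-SVP. This step's reaction energy reads -3.5 kcal/mol at M06-2X/def2-TZVP and -2.1 kcal/mol at ωB97M-V/def2-TZVP, a shift of +1.4 kcal/mol. For this class (384 counted steps), the shift has a median of +1.8 kcal/mol, eight of ten from +1.4 kcal/mol to +2.4 kcal/mol; this step is among those counted and lies at the lower end of that span. For a further step of this class, the reaction energy at ωB97M-V/def2-TZVP is estimated as the one at M06-2X/def2-TZVP plus 1.8 kcal/mol, with a margin of 0.6 kcal/mol (how far the span above reaches from its median); it is the shift's spread that the margin measures: how near either level comes to the true value is another matter. Worked on this step, -3.5 kcal/mol plus 1.8 kcal/mol makes -1.7 kcal/mol; the calculation at ωB97M-V/def2-TZVP has -2.1 kcal/mol, a gap of 0.4 kcal/mol, inside the margin.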